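A: Read the ring as drawn. `Clc1ccccc1[C:8]1=[CH:3][CH2:9][CH:5]=[CH:2][CH2:6]1` and `F[C:8]1=[CH:3][CH2:9][CH:5]=[CH:2][CH2:6]1` are six-membered rings with two saturated carbons, C6 and C9, opposite each other. C6-H6 and H9-C9 break, and H9-H6 forms in the same step.

B: And the group that differs?

A: It stands on C8, which is bonded to C6 and C3. One member has a 2-chlorophenyl ring there, the other a fluorine atom. C8 carries no hydrogen of its own, but its neighbour C6 is a carbon that loses one.

B: What would one expect from the structures alone?

A: The forecaster reasoned that the fluorine lone pairs would already be conjugated with the ring double bond in the reactant. It expected no new conjugation for the fluoro member at the saddle point. For the aryl group it expected conjugation with a ring becoming aromatic, and that this would help the saddle point beyond the reactant. The forecaster thought the ortho chlorine would twist the two rings and blunt this effect. It also argued that the aryl group would weaken the adjacent C6-H6 bond, which is probably mistaken: the group stands on the middle carbon of the C6-C8-C3 allyl unit, where it cannot delocalise a radical or charge from C6. The forecaster concluded that the 2-chlorophenyl member would have the lower barrier, and it guessed a size for the gap.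

B: The two barriers?

A: The level is ωB97M-V/def2-TZVP//B3LYP-D3(BJ)/def2-SVP in the gas phase and the energies are given in electronic energy, unless something else is named; a barrier is counted from the reactant at its lowest located minimum. The blind forecast that the 2-chlorophenyl member would have the lower barrier holds: the barrier in electronic energy above the reactant at its lowest located minimum at ωB97M-V/def2-TZVP//B3LYP-D3(BJ)/def2-SVP in the gas phase for the fluoro member, 53.7 kcal/mol, is higher than that for the 2-chlorophenyl member, 50.5 kcal/mol.

B: And the difference between them?

A: The barrier in electronic energy above the reactant at its lowest located minimum at ωB97M-V/def2-TZVP//B3LYP-D3(BJ)/def2-SVP in the gas phase of the 2-chlorophenyl member lies 3.2 kcal/mol below that of the fluoro member. As for the size of that gap, the blind forecast of 1.2 kcal/mol for the gap by which the 2-chlorophenyl member would lie below the other, both barriers taken in electronic energy above the reactant at its lowest located minimum at ωB97M-V/def2-TZVP//B3LYP-D3(BJ)/def2-SVP in the gas phase, came out 2.0 kcal/mol too small, which counts as a hit.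

B: Now the transition states. Which bonds do we ask about?

A: Start with C6-H6, beside the substituted carbon, then H9-C9. Charges are IAO charges and bond orders are Wiberg bond orders in the IAO basis, at B3LYP-D3(BJ)/def2-SVP. H9-C9 and C6-H6 are about equally far along at the transition state of the 2-chlorophenyl member, and at the transition state of the fluoro member, C6-H6 and H9-C9 are about equally far along.

B: Then the new bond H9-H6, and the atoms around it?

A: The two members are about the same in the share of its change in bond order that H9-H6 has made, the share of its change in bond order that H9-C9 has made, the share of its change in bond order that C6-H6 has made, the charge on H9, the charge on C9 and the charge on H6, all at the transition state.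

B: That leaves C6 itself, the carbon bonded to C8. What charge does it carry?

A: The charge on C6 at the transition state of the 2-chlorophenyl member, -0.16 e, is more positive than that at the transition state of the fluoro member, -0.19 e.

B: Where on the path does the saddle point stand?

A: The transition state is central in both members.

B: Each ring ends as a benzene ring, with H6 and H9 gone as one molecule. What energy does the step come to?

A: The reaction energy in electronic energy between the separate, relaxed molecules of the two sides at ωB97M-V/def2-TZVP//B3LYP-D3(BJ)/def2-SVP in the gas phase for the fluoro member, 2.4 kcal/mol, and that for the 2-chlorophenyl member, 1.5 kcal/mol, are about the same.

B: And the barriers at the level used for the geometries?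

A: The barrier in electronic energy above the reactant at its lowest located minimum at B3LYP-D3(BJ)/def2-SVP in the gas phase for the fluoro member, 50.2 kcal/mol, is higher than that for the 2-chlorophenyl member, 46.7 kcal/mol.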